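`[Rh+2:5]<-1<-2<-3<-4(<-[cH]5[cH]1[cH]4[cH-]2[cH]53)(<-[n:3]1c(c(cnc1N1CCCC1)-c1cc(C)no1)-c1[cH:1]cc(C)s1)[O:2]C(=[O:4])C(C)(C)C`

The organic partner is a pyrimidine, held on rhodium through its ring nitrogen N3, and you asked what it costs the metal to take hydrogen H1 from the attached thiophene. Here is the step, from start to end: `[Rh+2:5]<-1<-2<-3<-4(<-[cH]5[cH]1[cH]4[cH-]2[cH]53)(<-[n:3]1c(c(cnc1N1CCCC1)-c1cc(C)no1)-c1[cH:1]cc(C)s1)[O:2]C(=[O:4])C(C)(C)C>>[Rh+2:5]<-1<-2<-3<-4<-5([c:1]6c(sc(C)c6)-c6c(cnc([n:3]56)N5CCCC5)-c5cc(C)no5)(<-[O:2]=C([OH:4])C(C)(C)C)<-[cH]5[cH]1[cH]2[cH-]4[cH]35`. The source of structures and energies is OrbMol v2, a neural network potential. The thiophene hangs on the pyrimidine carbon next to N3, with C1 as its ring carbon beside that junction and a methyl group on the carbon next to sulfur. The other carbon next to N3 carries a pyrrolidine through its nitrogen, and the pyrimidine carbon beside the thiophene carries an isoxazole with a methyl group of its own. The ligands of Rh5 at the start include cyclopentadienyl and pivalate. The pivalate holds the metal through O2 alone, and its other oxygen, O4, stays free. At the start C1 is within reach of Rh5, a contact that is not drawn. As drawn, the step is a metalation of an aromatic carbon by rhodium, with the proton passed to a bound carboxylate. As drawn, Rh5-C1 and H1-O4 form, and C1-H1 breaks. The whole carries a single positive charge in all, with no counterion.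

The forecaster had the structures, the kind of step and a remark on the starting form, and no number. It reasoned that the start already stood well along the path, with C1 touching the metal, so little energy went into bringing the carbon-hydrogen bond up, and the remaining cost lay in stretching C1-H1 while O4 swung in. It judged pivalate a fairly strong base whose alkyl group pushed electron density onto O4, and it counted the electron-rich thiophene carbon and the strongly electrophilic cationic metal as further help, with the unsubstituted cyclopentadienyl ring leaving room around rhodium. Against these it set the pyrrolidine crowding the metal beside N3 and the isoxazole resisting the flattening that the new metallacycle required, and it allowed a little extra cost for the pair. For the final form it weighed the strong new Rh5-C1 bond against trading an anionic oxygen donor for the weaker neutral carbonyl oxygen of the acid, and it concluded that most of the gain was offset, leaving the step only mildly downhill. At the top of the barrier it pictured a fairly central proton transfer, and it held that the contact present from the start left Rh5-C1 almost fully formed.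

Now for the calculation. OrbMol v2 was fitted to ωB97M-V/def2-TZVPD; a small network trained at this level on like steps corrected the electronic energies. Opening the carboxylate chelate comes before this step and is not in the barrier. Energies are gas-phase electronic energy, counted from the starting minimum. The answer to your question is an activation barrier of 9.6 kcal/mol. The barrier comes from one initial conformer. On the barrier the forecaster gave 9.0 kcal/mol, which is 0.6 kcal/mol too low. Electronic energies contain no zero-point energy, while a hydrogen moves in this step. The step ends 12.3 kcal/mol below its start. The guess of -3.0 kcal/mol for end minus start turned out 9.3 kcal/mol too high.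

Turn next to the geometry, starting with the metal's other contacts. Rh5-N3 passes from 2.12 Å in the starting form to 2.16 Å at the top of the barrier and to 2.14 Å in the final form. Rh5-O2 is 2.04 Å in the starting form, 2.08 Å at the top of the barrier and 2.14 Å in the final form. At the top of the barrier the angle N3-Rh5-C1 is 78°, in the final form 79°. At the top of the barrier the angle O2-Rh5-C1 comes to 93°. Now follow the moving atoms. The angle C1-H1-O4 measures 174° at the top of the barrier. H1-O4 moves from 1.36 Å at the top of the barrier to 0.98 Å in the final form. Rh5-C1 measures 2.17 Å at the top of the barrier, against 2.51 Å in the starting form and 2.00 Å in the final form. The forecast of 2.17 Å for Rh5-C1 at the transition state met the computed value. In the starting form C1-H1 is 1.08 Å, at the top of the barrier 1.27 Å. On C1-H1 in the transition structure the forecaster offered 1.34 Å, which is 0.07 Å too long.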